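The forecaster thought of a push-pull pair on seeing `O=S(=O)(c1ccccc1)[CH:8]=[N+:5]=[N-:7].CS[CH:1]=[CH2:9]>>CS[C@H:1]1[C@@H:8](S(=O)(=O)c2ccccc2)[N:5]=[N:7][CH2:9]1`.

As drawn, from left to right, this step is a 1,3-dipolar cycloaddition of a diazo compound to an alkene.

I'll read the drawing slowly before going on. On the left, C8 bears one hydrogen, the sulfonyl group with its phenyl ring, and the chain to N5 and N7. C1 bears one hydrogen and the sulfur of the methylthio group, and C9 is the bare methylene end. C8-C1 and N7-C9 are the two bonds that form, so a five-membered ring closes. In the drawn product, C1-C9 drops to a single bond and C8-N5 drops to a single bond. N5 and N7 sit side by side in the ring with a double bond drawn between them. Partner A is `[N-:7]=[N+:5]=[CH:8]S(=O)(=O)c1ccccc1`, which bears N5, N7 and C8, and partner B is `[CH2:9]=[CH:1]SC`, which bears C1 and C9.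

Now the forecast. The forecaster reasoned that the sulfonyl group on C8 would withdraw density and make partner A the electron-poor side. It argued that the accepting orbital of partner A would be concentrated on N7. The methylthio group on C1 should donate into the alkene of partner B, with the larger lobe of the donating orbital expected on C9. The forecaster concluded that the strongest early contact should be between N7 and C9. It reasoned that the two groups at the carbon-carbon end should discourage close approach there. The forecaster expected N7-C9 to be the shorter forming bond and C8-C1 the longer one. The forecaster judged that the electronic pairing of the two partners should help the barrier; the cost of organising two reactants and of disturbing the dipole should work against it. The forecaster reasoned that the ring bonds would be partly formed and that the alkene would keep much of its double-bond character, and it concluded that the transition state should be central.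

On to the computed structures, in the order I want to remember them: contacts, bond orders, energies. The saddle point has a single imaginary frequency of 441i cm-1. Along the path the bonds change in one stage.

How far apart are the carbon atoms of the new ring bond? The optimised structure has a C8-C1 distance of 2.33 Å at the transition state, and the forecast of 2.45 Å for C8-C1 came out 0.12 Å too long, which counts as a hit.

On the nitrogen-carbon side, the same structure has an N7-C9 distance of 2.13 Å. The forecast of 2.15 Å for N7-C9 came out 0.02 Å too long, which counts as a hit.

For scale, the ring itself has a C8-C1 distance of 1.54 Å at the product end of the path and an N7-C9 distance of 1.48 Å.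

Distances are only one way to look at this. The bond orders are of Wiberg's kind, in the IAO basis and the charges are IAO charges, at B3LYP-D3(BJ)/def2-SVP. The saddle point carries a bond order of 0.32 for C8-C1 at the transition state and a bond order of 0.38 for N7-C9. Among the bonds already present in the partners, it has a bond order of 1.24 for C8-N5, a bond order of 1.52 for C1-C9 and a bond order of 2.25 for N7-N5.

How far have the new bonds come? C8-C1 has made 33% of its change in bond order, and N7-C9 has made 38% of its change in bond order. The two forming bonds have made 36% of their change in bond order on average. The two bonds also have a synchronicity of 0.93 at the transition state. Regarding the look of the saddle point, the blind forecast that the transition state would be central does not hold: this is an early transition state.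

Energies now. Unless something else is named, an energy here is a free energy (low modes after Grimme, 1 M) at ωB97M-V/def2-TZVP on geometries from B3LYP-D3(BJ)/def2-SVP in the gas phase, and a barrier is counted from the complex of the two partners.

The frontier orbitals of partner A are the HOMO of partner A at -7.0 eV at B3LYP-D3(BJ)/def2-SVP and the LUMO of partner A at -2.5 eV at B3LYP-D3(BJ)/def2-SVP. For partner B the pair is the HOMO of partner B at -5.9 eV at B3LYP-D3(BJ)/def2-SVP and the LUMO of partner B at 0.3 eV at B3LYP-D3(BJ)/def2-SVP. The gap from the HOMO of partner A to the LUMO of partner B at B3LYP-D3(BJ)/def2-SVP, 7.3 eV, is larger than the gap from the HOMO of partner B to the LUMO of partner A at B3LYP-D3(BJ)/def2-SVP, 3.4 eV.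

Taking the saddle point apart into its two partners, the 27.0 kcal/mol of electronic energy to distort partner A, the 10.1 kcal/mol of electronic energy to distort partner B and the electronic interaction energy of -21.4 kcal/mol between them add up to the barrier of 15.7 kcal/mol in electronic energy above the separated molecules at B3LYP-D3(BJ)/def2-SVP in the gas phase.

For the whole step, the calculation comes to a reaction energy in free energy (low modes after Grimme, 1 M) between the minima at the two ends of the path at ωB97M-V/def2-TZVP//B3LYP-D3(BJ)/def2-SVP in the gas phase that comes to -19.7 kcal/mol.

How high is the climb from the complex? The calculation arrives at a 31.7 kcal/mol barrier in free energy (low modes after Grimme, 1 M) above the complex of the two partners at ωB97M-V/def2-TZVP//B3LYP-D3(BJ)/def2-SVP in the gas phase. The blind forecast of 20.0 kcal/mol for the barrier in free energy (low modes after Grimme, 1 M) above the complex of the two partners at ωB97M-V/def2-TZVP//B3LYP-D3(BJ)/def2-SVP in the gas phase came out 11.7 kcal/mol too low.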